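`COC(OC)/[C:2](C)=[S+:6]/[O-:5].C[C:4]#[C:1]Br`

Carbon C2 of one partner carries a methyl group and a dimethoxymethyl group, whose acetal carbon stands next to C2 and holds two methoxy groups. C2 is double-bonded to sulfur S6, and S6 bears oxygen O5, with a formal positive charge on S6 and a formal negative charge on O5. These three atoms, C2, S6 and O5, make up the reacting chain of this partner. In the other partner, the alkyne carbon C4 bears a methyl group and the alkyne carbon C1 bears a bromine atom. The step as drawn is `COC(OC)/[C:2](C)=[S+:6]/[O-:5].C[C:4]#[C:1]Br>>COC(OC)[C@:2]1(C)[S:6][O:5][C:1](Br)=[C:4]1C`. Two bonds form in it: C2-C4 joins the two carbons that each carry a methyl group, and O5-C1 joins the oxygen end of the chain to the bromine-bearing carbon. The two ends of the chain, C2 and O5, thus add across C4-C1 in the same step. At the saddle point of this step, the reacting atoms form a ring of five atoms. The product is a ring of five atoms, running C2, S6, O5, C1, C4 and back to C2. The formal charges of the reactant are gone from the product, and S6 is joined by single bonds to C2 and O5. C1 holds the bromine atom and O5 and is double-bonded to C4, which holds its methyl group. C2 now bears four different groups, namely methyl, dimethoxymethyl, S6 and C4, and the product is drawn with one configuration at this stereocentre. The bromine atom, both methyl groups and the dimethoxymethyl group all stand outside the ring.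

Each number in a solvent rests on single points at the gas-phase geometries, in electronic energy at B3LYP-D3(BJ)/def2-SVP, and is set against the gas phase; the barrier is counted from the complex of the two partners; up to 0.5 kcal/mol counts as about the same. For this step the calculation gives a barrier of 23.5 kcal/mol in the gas phase. For acetonitrile, the conductor-like model raises the barrier by 1.3 kcal/mol; SMD raises it by 0.8 kcal/mol. For toluene, the conductor-like model raises the barrier by 0.7 kcal/mol; SMD raises it by 0.5 kcal/mol: the second counts as about the same as in the gas phase. Of the two solvents in the conductor-like model, acetonitrile gives the higher barrier, by 0.6 kcal/mol. The charges are IAO charges. The labelled atoms are carbon C2, sulfur S6 and oxygen O5 of the one partner and the alkyne carbons C4 and C1 of the other; at them C2-C4 and O5-C1 form, C2-S6 drops to a single bond and C4-C1 drops to a double bond. Signs aside, the labelled atoms bear 0.44 e less charge at the transition state than at the reactant end of the path. Of every 100 steps computed alike whose labelled atoms bear over 0.10 e less charge, signs aside, at the transition state, acetonitrile in the conductor-like model lowers the barrier in 31, leaves it about the same in 35 and raises it in 34: this step is one of the 34 with the higher barrier; in SMD acetonitrile raises this step's barrier. The def2-SVP basis is too small for the bonds of oxidised sulfur. With the geometries unchanged, a better level, ωB97M-V/def2-TZVP, gives this step a gas-phase barrier of 31.2 kcal/mol.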